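`FC(F)(F)c1cccc([C:4]#[N+:9][N-:8][C:3](c2ccccc2)=[O:1])c1`

I start with the drawing. C4 carries a benzene ring, and that ring has a trifluoromethyl group in the meta position. C3 carries a plain phenyl ring and is double-bonded to O1. Between these two carbons sit two nitrogens. N9 bears the formal plus charge and is triple-bonded to C4. N8 bears the formal minus charge and is bonded to C3.

Now I write the step down in full: `FC(F)(F)c1cccc([C:4]#[N+:9][N-:8][C:3](c2ccccc2)=[O:1])c1>>FC(F)(F)c1cccc(-[c:4]2[o:1][c:3](-c3ccccc3)[n:8][n:9]2)c1`.

The step drawn here, read from left to right, is a ring closure of an N-acyl nitrile imine to a 1,3,4-oxadiazole.

I go through the bonds. C4-O1 forms, and it is the one new bond. C3-O1 drops to a single bond. N8-C3 rises to a double bond. C4-N9 also changes on the way. The product has a five-membered ring, with the two nitrogens side by side.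

Three questions are open. How high is the barrier? Which number do I get from each kind of energy? From which starting point do I count?

I fix the convention now. The level is ωB97M-V/def2-TZVP//B3LYP-D3(BJ)/def2-SVP in the gas phase and the energies are given in electronic energy, unless something else is named; a barrier is counted from the reactant at its lowest located minimum.

I begin with the bare electronic energy. The saddle point for closing C4-O1 stands at a barrier in electronic energy above the reactant at its lowest located minimum at ωB97M-V/def2-TZVP//B3LYP-D3(BJ)/def2-SVP in the gas phase that comes to 4.9 kcal/mol.

Next I take the kinds of energy one at a time. With vibrations at their zero point, I get a barrier in electronic energy with zero-point energy above the reactant at its lowest located minimum at ωB97M-V/def2-TZVP//B3LYP-D3(BJ)/def2-SVP in the gas phase that comes to 4.5 kcal/mol. As a shift, going from electronic energy to electronic energy with zero-point energy at B3LYP-D3(BJ)/def2-SVP in the gas phase moves the barrier, counted from the reactant at its lowest located minimum, by 0.4 kcal/mol, which counts as about the same. Enthalpy is the next kind, and the calculation has a barrier in enthalpy above the reactant at its lowest located minimum at ωB97M-V/def2-TZVP//B3LYP-D3(BJ)/def2-SVP in the gas phase that comes to 3.9 kcal/mol. Then comes free energy, with a barrier in free energy (harmonic, 1 atm) above the reactant at its lowest located minimum at ωB97M-V/def2-TZVP//B3LYP-D3(BJ)/def2-SVP in the gas phase that comes to 6.3 kcal/mol. For the shift, going from electronic energy to free energy (harmonic, 1 atm) at B3LYP-D3(BJ)/def2-SVP in the gas phase raises the barrier, counted from the reactant at its lowest located minimum, by 1.4 kcal/mol.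

The low modes are next. The treatment after Grimme gives each vibration an entropy between that of a harmonic oscillator and that of a free rotor, closer to the rotor the softer the vibration, while zero-point energy and enthalpy stay harmonic. With that treatment I note a barrier in free energy (low modes after Grimme, 1 atm) above the reactant at its lowest located minimum at ωB97M-V/def2-TZVP//B3LYP-D3(BJ)/def2-SVP in the gas phase that comes to 5.6 kcal/mol. Its shift I note too: going from electronic energy to free energy (low modes after Grimme, 1 atm) at B3LYP-D3(BJ)/def2-SVP in the gas phase moves the barrier, counted from the reactant at its lowest located minimum, by 0.7 kcal/mol, which counts as about the same.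

The standard state comes after that. The harmonic treatment at this state gives a barrier in free energy (harmonic, 1 M) above the reactant at its lowest located minimum at ωB97M-V/def2-TZVP//B3LYP-D3(BJ)/def2-SVP in the gas phase that comes to 6.3 kcal/mol. The Grimme treatment gives a barrier in free energy (low modes after Grimme, 1 M) above the reactant at its lowest located minimum at ωB97M-V/def2-TZVP//B3LYP-D3(BJ)/def2-SVP in the gas phase that comes to 5.6 kcal/mol.

That leaves the starting point. One molecule reacts here, alone. The path has a minimum of its own at the reactant end. Counting from that minimum, I have a barrier in electronic energy above the minimum at the reactant end of the path at ωB97M-V/def2-TZVP//B3LYP-D3(BJ)/def2-SVP in the gas phase that comes to 5.0 kcal/mol.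

Where does the step lead? It ends with a reaction energy in electronic energy between the minima at the two ends of the path at ωB97M-V/def2-TZVP//B3LYP-D3(BJ)/def2-SVP in the gas phase that comes to -41.8 kcal/mol. It also carries a reaction energy in electronic energy between the minima at the two ends of the path at B3LYP-D3(BJ)/def2-SVP in the gas phase that comes to -32.9 kcal/mol.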